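`CS[C:7](=[S:6])[O:2][C@:9](C)(C(C)=O)[CH3:8]`

C9 is a tertiary carbon: it carries a methyl group, an acetyl group, the methyl carbon C8 and the oxygen O2. H8 is one of the hydrogens on C8. O2 leads on to C7, and C7 bears the thiocarbonyl sulfur S6 and a sulfur-bound methyl group. The reaction as drawn is `CS[C:7](=[S:6])[O:2][C@:9](C)(C(C)=O)[CH3:8]>>CS[C:7]([SH:6])=[O:2].CC(=O)[C:9](C)=[CH2:8]`. As drawn, from left to right, this step is a Chugaev elimination.

Setting the two sides against each other, H8-S6 forms, while H8-C8 and C9-O2 break. C8-C9 rises to a double bond, O2-C7 rises to a double bond, and C7-S6 drops to a single bond. In the transition state the reacting atoms form a ring of six atoms.

The forecaster reasoned that tertiary C9 could carry partial positive charge well. It expected the hydrogen on a plain methyl to be the harder part of the job. The forecaster concluded that C9-O2 would change before H8-S6. The forecaster argued that the tertiary centre and the soft sulfur would pull the barrier down. It thought that the transition state should sit roughly midway since breaking and forming would both be partial. A single continuous stage with no intermediate was expected.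

Now for the calculation. The level is B3LYP-D3(BJ)/def2-SVP in the gas phase and the energies are given in electronic energy, unless something else is named; a barrier is counted from the minimum at the reactant end of the path. The charges are IAO charges and the bond orders are of Wiberg's kind, in the IAO basis.

For C9-O2 and the two bonds at H8, at 26% of the stretch of the path in which the bonds change the electronic energy at B3LYP-D3(BJ)/def2-SVP in the gas phase is 22.4 kcal/mol above the minimum at the reactant end of the path, with H8-S6 at 2.16 Å (bond order 0.08), H8-C8 at 1.11 Å (0.84), C9-O2 at 1.84 Å (0.56).

Where does the transition state lie? The transition state comes at 56% of the stretch of the path in which the bonds change. As for the position of that point, the blind forecast that the transition state would be central holds: the three forming and breaking bonds have made 42% of their change in bond order at the transition state, on average: by that measure (under 40% early, over 60% late) it is central; where it lies on the way, in per cent of the stretch, is another measure.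

How high is the top? The calculation finds a barrier in electronic energy above the minimum at the reactant end of the path at ωB97M-V/def2-TZVP//B3LYP-D3(BJ)/def2-SVP in the gas phase that comes to 34.7 kcal/mol. The path itself has a barrier in electronic energy above the minimum at the reactant end of the path at B3LYP-D3(BJ)/def2-SVP in the gas phase that comes to 27.0 kcal/mol. The blind forecast of 32.0 kcal/mol for the barrier in electronic energy above the minimum at the reactant end of the path at B3LYP-D3(BJ)/def2-SVP in the gas phase lies 5.0 kcal/mol over the calculated value.

Do C9-O2 and H8-S6 move together or one after the other? The blind forecast that C9-O2 would change before H8-S6 along the path holds: along the path C9-O2 changes before H8-S6. Along the path C9-O2 changes before H8-C8. Placed on the path, C9-O2 reaches half of its change at 39% of the stretch of the path in which the bonds change, H8-S6 reaches half of its change at 70% of that stretch, and H8-C8 reaches half of its change at 68% of that stretch. C9-O2 is further along than H8-S6 at the transition state, and at the transition state, H8-C8 is less advanced than C9-O2. The blind forecast that the path would run in one stage holds: along the path the bonds change in one stage.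

On the other side of the top, at H8 and C9-O2, at 98% of the stretch of the path in which the bonds change the electronic energy at B3LYP-D3(BJ)/def2-SVP in the gas phase is 11.9 kcal/mol above the minimum at the reactant end of the path, with H8-S6 at 1.36 Å (bond order 0.90), H8-C8 at 1.96 Å (0.06), C9-O2 at 2.45 Å (0.02).

At 98% of that stretch the path is not yet at its end: the energy there lies 11.4 kcal/mol above the minimum at the product end of the path. The step has a 0.5 kcal/mol reaction energy in electronic energy between the minima at the two ends of the path at B3LYP-D3(BJ)/def2-SVP in the gas phase.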